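Notes to self on this one. Start with what sits on the reacting atoms, as drawn in `CO[C:5](=[CH2:7])[CH-:1][N+:8]#[C:9]c1ccc(C(C)=O)cc1>>CO[C:5]1=[CH:1][N:8]=[C:9](c2ccc(C(C)=O)cc2)[CH2:7]1`. C5 carries the methoxy group and is double-bonded to the methylene end, C7. C5 is also bonded to C1, a carbon with one hydrogen and the formal negative charge. C1 is bonded to N8, which has the formal positive charge. N8 is triple-bonded to C9, and C9 bears a phenyl ring with an acetyl group at the para position.

The one bond that forms as drawn is C9-C7. It closes a five-membered ring of C5, C1, N8, C9 and C7. C1-C5 rises to a double bond and C5-C7 drops to a single bond. C9-N8 is drawn triple on the left and double on the right. The product `CO[C:5]1=[CH:1][N:8]=[C:9](c2ccc(C(C)=O)cc2)[CH2:7]1` has no formal charges, while the reactant has two. The methoxy group stays on C5, the acetylphenyl ring stays on C9, and C7 ends up as a ring methylene between C5 and C9.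

The step drawn here, read from left to right, is a 1,5-electrocyclisation of a C-vinyl nitrile ylide.

Open questions: how high is the barrier for this step, and how much does that number differ from level to level? What does each level give for the reaction energy?

The saddle point and the minima on both sides were optimised at B3LYP-D3(BJ)/def2-SVP, and every other level here is a single point on those geometries. The level is B3LYP-D3(BJ)/def2-SVP in the gas phase, the energies are given in electronic energy and a barrier is counted from the reactant at its lowest located minimum, unless something else is named. The step needs a 12.0 kcal/mol barrier in electronic energy above the reactant at its lowest located minimum at B3LYP-D3(BJ)/def2-SVP in the gas phase. It comes with a -43.7 kcal/mol reaction energy in electronic energy between the reactant and the product, each at its lowest located minimum at B3LYP-D3(BJ)/def2-SVP in the gas phase.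

Take the basis set next, with the same functional. Now the step needs an 11.8 kcal/mol barrier in electronic energy above the reactant at its lowest located minimum at B3LYP-D3(BJ)/def2-TZVP//B3LYP-D3(BJ)/def2-SVP in the gas phase. The step comes with a -41.6 kcal/mol reaction energy in electronic energy between the reactant and the product, each at its lowest located minimum at B3LYP-D3(BJ)/def2-TZVP//B3LYP-D3(BJ)/def2-SVP in the gas phase. Going from B3LYP-D3(BJ)/def2-SVP to B3LYP-D3(BJ)/def2-TZVP//B3LYP-D3(BJ)/def2-SVP, in electronic energy in the gas phase, moves the barrier, counted from the reactant at its lowest located minimum, by 0.2 kcal/mol: the two values count as about the same.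

Now a different functional on the original basis set. The calculation arrives at an 11.5 kcal/mol barrier in electronic energy above the reactant at its lowest located minimum at PBE0-D3(BJ)/def2-SVP//B3LYP-D3(BJ)/def2-SVP in the gas phase. For the reaction energy there is a -50.1 kcal/mol reaction energy in electronic energy between the reactant and the product, each at its lowest located minimum at PBE0-D3(BJ)/def2-SVP//B3LYP-D3(BJ)/def2-SVP in the gas phase. Going from B3LYP-D3(BJ)/def2-SVP to PBE0-D3(BJ)/def2-SVP//B3LYP-D3(BJ)/def2-SVP, in electronic energy in the gas phase, moves the barrier, counted from the reactant at its lowest located minimum, by 0.5 kcal/mol: the two values count as about the same.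

The remaining two levels go back to the basis set of the second level, each with a functional of its own. The first of them has a 13.4 kcal/mol barrier in electronic energy above the reactant at its lowest located minimum at M06-2X/def2-TZVP//B3LYP-D3(BJ)/def2-SVP in the gas phase. Its reaction energy is a -47.1 kcal/mol reaction energy in electronic energy between the reactant and the product, each at its lowest located minimum at M06-2X/def2-TZVP//B3LYP-D3(BJ)/def2-SVP in the gas phase. Going from B3LYP-D3(BJ)/def2-SVP to M06-2X/def2-TZVP//B3LYP-D3(BJ)/def2-SVP, in electronic energy in the gas phase, raises the barrier, counted from the reactant at its lowest located minimum, by 1.4 kcal/mol.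

The last one has a 10.8 kcal/mol barrier in electronic energy above the reactant at its lowest located minimum at ωB97M-V/def2-TZVP//B3LYP-D3(BJ)/def2-SVP in the gas phase. Its reaction energy is a -50.1 kcal/mol reaction energy in electronic energy between the reactant and the product, each at its lowest located minimum at ωB97M-V/def2-TZVP//B3LYP-D3(BJ)/def2-SVP in the gas phase. Going from B3LYP-D3(BJ)/def2-SVP to ωB97M-V/def2-TZVP//B3LYP-D3(BJ)/def2-SVP, in electronic energy in the gas phase, lowers the barrier, counted from the reactant at its lowest located minimum, by 1.2 kcal/mol.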